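The drawing fixes the bookkeeping: `C[C:11]1=[CH:6][CH2:3][C:9](c2ncco2)=[CH:7][CH2:8]1>>C[c:11]1[cH:6][cH:3][c:9](-c2ncco2)[cH:7][cH:8]1.[H][H]`. H3-C3 breaks, C8-H8 breaks, and H3-H8 forms. As drawn, from left to right, this step is a loss of dihydrogen from a cyclohexa-1,4-diene to an arene. One hydrogen leaves each of the two ring carbons that carry no double bond: C3, next to C9, which bears the oxazole ring, and C8, next to C11, which bears the methyl group. What remains is a benzene ring with those two groups on it, plus a molecule of dihydrogen.

A chemist planning around this step wants two things. How high is the saddle point where these bonds change? And which figure goes in the notebook as the barrier, when several of them are correct for one and the same saddle point?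

The ground rules come first: unless something else is named, an energy here is an electronic energy at ωB97M-V/def2-TZVP on geometries from B3LYP-D3(BJ)/def2-SVP in the gas phase, and a barrier is counted from the reactant at its lowest located minimum. On that footing, the calculation places the saddle point at a 51.0 kcal/mol barrier in electronic energy above the reactant at its lowest located minimum at ωB97M-V/def2-TZVP//B3LYP-D3(BJ)/def2-SVP in the gas phase. That bare electronic figure is the one to start from.

Next comes a 46.4 kcal/mol barrier in electronic energy with zero-point energy above the reactant at its lowest located minimum at ωB97M-V/def2-TZVP//B3LYP-D3(BJ)/def2-SVP in the gas phase. The enthalpy version is a 45.9 kcal/mol barrier in enthalpy above the reactant at its lowest located minimum at ωB97M-V/def2-TZVP//B3LYP-D3(BJ)/def2-SVP in the gas phase. Read as a correction, going from electronic energy to enthalpy at B3LYP-D3(BJ)/def2-SVP in the gas phase lowers the barrier, counted from the reactant at its lowest located minimum, by 5.1 kcal/mol.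

The free energy of activation is the free energy of the saddle point minus that of the reactant, and it is the quantity that goes into a rate constant. Here the saddle point stands at a 46.9 kcal/mol barrier in free energy (harmonic, 1 atm) above the reactant at its lowest located minimum at ωB97M-V/def2-TZVP//B3LYP-D3(BJ)/def2-SVP in the gas phase. As a shift, going from electronic energy to free energy (harmonic, 1 atm) at B3LYP-D3(BJ)/def2-SVP in the gas phase lowers the barrier, counted from the reactant at its lowest located minimum, by 4.1 kcal/mol.

The handling of the low modes is the next setting to change. The treatment after Grimme gives a 46.8 kcal/mol barrier in free energy (low modes after Grimme, 1 atm) above the reactant at its lowest located minimum at ωB97M-V/def2-TZVP//B3LYP-D3(BJ)/def2-SVP in the gas phase. The standard state is the last setting. Going over to the other one brings a 46.9 kcal/mol barrier in free energy (harmonic, 1 M) above the reactant at its lowest located minimum at ωB97M-V/def2-TZVP//B3LYP-D3(BJ)/def2-SVP in the gas phase for the harmonic treatment and a 46.8 kcal/mol barrier in free energy (low modes after Grimme, 1 M) above the reactant at its lowest located minimum at ωB97M-V/def2-TZVP//B3LYP-D3(BJ)/def2-SVP in the gas phase for the Grimme treatment.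

Where does the step lead once the saddle point is passed? The path ends with a 2.1 kcal/mol reaction energy in electronic energy between the minima at the two ends of the path at ωB97M-V/def2-TZVP//B3LYP-D3(BJ)/def2-SVP in the gas phase. The calculation also has a -0.6 kcal/mol reaction energy in electronic energy between the minima at the two ends of the path at B3LYP-D3(BJ)/def2-SVP in the gas phase.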